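Reacting atoms and what sits on them, from the drawing `[F:2][C:7][F:1].CC(C)(OC(F)(F)F)[C:3]#[CH:8]>>CC(C)(OC(F)(F)F)[C:3]1=[CH:8][C@@:7]1([F:2])[F:1]`: C7 carries two fluorines, F1 and F2; C8 carries one hydrogen; C3 carries a carbon with two methyl groups and an oxygen, and that oxygen bears a trifluoromethyl group. The step drawn here, read from left to right, is an addition of a singlet carbene to an alkyne (a cyclopropene forms). The carbene is `[F:2][C:7][F:1]`, difluorocarbene, with C7 drawn neutral and holding two bonds, both to fluorine. The alkyne is `[CH:8]#[C:3]C(C)(C)OC(F)(F)F`, a terminal one, with C3 and C8 joined by the triple bond and C8 at the chain end. The product is `CC(C)(OC(F)(F)F)[C:3]1=[CH:8][C:7]1([F:2])[F:1]`. Two bonds form, C7-C8 and C7-C3, and both start from the same carbon of the carbene, so C7 ends up with four bonds: two to fluorine and two to the former alkyne carbons. C3, C8 and C7 make up a three-membered ring. C8-C3, triple in the alkyne, is drawn double in the ring, with C7 the saturated ring member opposite that double bond. Nothing was optimised in a solvent model: the gas-phase geometries are kept, and the energy in such a model is computed on them as they are; as its zero a barrier has the separated molecules; barriers are told in electronic energy, at B3LYP-D3(BJ)/def2-SVP. For this step a barrier of 5.1 kcal/mol in the gas phase stands beside one of 6.7 kcal/mol in a conductor-like polarizable continuum model of acetonitrile, and the shift is +1.6 kcal/mol. Across the 101 steps counted in this class, this change of medium moves the barrier by +1.3 kcal/mol in the median; +0.9 kcal/mol to +1.7 kcal/mol covers eight of ten steps; this step is one of the counted; it lies within that span. When a further step of the class is taken up, add 1.3 kcal/mol to the value in the gas phase, and the result estimates that step's barrier in the conductor-like model of acetonitrile, plus or minus 0.4 kcal/mol, the farthest that the span runs from its median; the margin tells how well the one medium's barrier can stand in for the other's, nothing on the continuum model's accuracy. With this step's own numbers the rule reads 5.1 kcal/mol plus 1.3 kcal/mol, or 6.4 kcal/mol; the barrier computed in the conductor-like model of acetonitrile is 6.7 kcal/mol, and that leaves 0.3 kcal/mol, inside the margin; the barrier in the gas phase, left as it is, lies 1.6 kcal/mol from the value computed in the conductor-like model of acetonitrile.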